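Question: for the loss of sulfur dioxide from `O=[S@:8]1[CH2:5][C:6](F)=[CH:7][CH2:9][O:1]1`, what number is meant by "the barrier"?

Answer. Two bonds of the ring break: C5-S8 breaks and C9-O1 breaks. Of the bonds that stay, C5-C6 rises to a double bond, C7-C9 rises to a double bond, O1-S8 rises to a double bond, and C6-C7 drops to a single bond. With labels the step is `O=[S@:8]1[CH2:5][C:6](F)=[CH:7][CH2:9][O:1]1>>O=[S:8]=[O:1].F[C:6](=[CH2:5])[CH:7]=[CH2:9]`, and the products are `O=S=O` and `C=CC(=C)F`. The reacting atoms form a ring of six atoms at the transition state, and its shape is exo. The reactant is one molecule. How high is the saddle point, and how does the number depend on the kind of energy quoted and on the place from which the count starts?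

The convention comes first: the level is ωB97M-V/def2-TZVP//B3LYP-D3(BJ)/def2-SVP in the gas phase and the energies are given in electronic energy, unless something else is named; a barrier is counted from the reactant at its lowest located minimum. On that footing the calculation finds a 24.7 kcal/mol barrier in electronic energy above the reactant at its lowest located minimum at ωB97M-V/def2-TZVP//B3LYP-D3(BJ)/def2-SVP in the gas phase.

Next, the starting point of the count. Counted along the path itself, the same saddle point shows a 24.7 kcal/mol barrier in electronic energy above the minimum at the reactant end of the path at ωB97M-V/def2-TZVP//B3LYP-D3(BJ)/def2-SVP in the gas phase.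

Now the kinds of energy, one after another. With the vibrational ground level included, going from electronic energy to electronic energy with zero-point energy at B3LYP-D3(BJ)/def2-SVP in the gas phase lowers the barrier, counted from the reactant at its lowest located minimum, by 1.9 kcal/mol. The result is a 22.8 kcal/mol barrier in electronic energy with zero-point energy above the reactant at its lowest located minimum at ωB97M-V/def2-TZVP//B3LYP-D3(BJ)/def2-SVP in the gas phase. As for the thermal terms, going from electronic energy to enthalpy at B3LYP-D3(BJ)/def2-SVP in the gas phase lowers the barrier, counted from the reactant at its lowest located minimum, by 1.7 kcal/mol. That leaves a 23.0 kcal/mol barrier in enthalpy above the reactant at its lowest located minimum at ωB97M-V/def2-TZVP//B3LYP-D3(BJ)/def2-SVP in the gas phase. One kind further, going from electronic energy to free energy (harmonic, 1 atm) at B3LYP-D3(BJ)/def2-SVP in the gas phase lowers the barrier, counted from the reactant at its lowest located minimum, by 2.1 kcal/mol. The computed value is a 22.6 kcal/mol barrier in free energy (harmonic, 1 atm) above the reactant at its lowest located minimum at ωB97M-V/def2-TZVP//B3LYP-D3(BJ)/def2-SVP in the gas phase.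

What does the treatment of the soft vibrations do? In the scheme after Grimme the entropy of each vibration is placed between that of a harmonic oscillator and that of a free rotor, closer to the rotor the softer the vibration is, while zero-point energy and enthalpy remain harmonic. With it, going from electronic energy to free energy (low modes after Grimme, 1 atm) at B3LYP-D3(BJ)/def2-SVP in the gas phase lowers the barrier, counted from the reactant at its lowest located minimum, by 2.2 kcal/mol. The saddle point then stands as a 22.6 kcal/mol barrier in free energy (low modes after Grimme, 1 atm) above the reactant at its lowest located minimum at ωB97M-V/def2-TZVP//B3LYP-D3(BJ)/def2-SVP in the gas phase.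

What remains is the standard state. With harmonic entropies the other standard state yields a 22.6 kcal/mol barrier in free energy (harmonic, 1 M) above the reactant at its lowest located minimum at ωB97M-V/def2-TZVP//B3LYP-D3(BJ)/def2-SVP in the gas phase. With both choices made, the answer to quote is a 22.6 kcal/mol barrier in free energy (low modes after Grimme, 1 M) above the reactant at its lowest located minimum at ωB97M-V/def2-TZVP//B3LYP-D3(BJ)/def2-SVP in the gas phase.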